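When the aryl carbon stands between oxygen and sulfur, how much of each bond does it hold, and what does that moment cost?

The step as drawn is `C[C:7](=[S:3])[O:6][c:5]1ccc(-c2ccc(Cl)cc2)cc1>>C[C:7]([S:3][c:5]1ccc(-c2ccc(Cl)cc2)cc1)=[O:6]`. As drawn, from left to right, this step is a 1,3 shift of an aryl group from oxygen to sulfur in O-aryl thiono compounds.

Reading the two sides, C5 is a ring carbon bonded to O6 on the left and to S3 on the right, so C5-S3 forms and C5-O6 breaks. In the same step, O6-C7 rises to a double bond and C7-S3 drops to a single bond. C7 carries a methyl group, and the ring carbon opposite C5 carries a second ring with chlorine on it. Two things remain open from the drawing. Does C5 leave O6 while S3 is still distant, or do the two bonds change in step? And which atom gives up electrons on the way?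

A sceptic begins by asking whether a true saddle point exists between the two structures. The optimised structure has a single imaginary frequency of 579i cm-1. How long are the two reacting bonds there? It shows C5-S3 at 2.29 Å and C5-O6 at 1.87 Å at the transition state. The two ends of the path give the yardstick: C5-O6 at 1.39 Å at the reactant end of the path and C5-S3 at 1.78 Å at the product end of the path.

What do the bond orders say? The charges are IAO charges and the bond orders are of Wiberg's kind, in the IAO basis, at B3LYP-D3(BJ)/def2-SVP. The calculation has a C5-S3 bond order of 0.54 at the transition state and a C5-O6 bond order of 0.43. How far has each bond come from its own starting value? C5-S3 has made 53% of its change in bond order, and C5-O6 has made 54% of its change in bond order. Is either bond in front? At the transition state, C5-O6 and C5-S3 are about equally far along. Where does this structure lie between the two ends? This is a central transition state, and the path runs in one stage.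

Now the electrons. S3 carries -0.14 e on S3 at the reactant end of the path, then -0.03 e on S3 at the transition state. O6 carries -0.28 e on O6 at the reactant end of the path, then -0.35 e on O6 at the transition state. C5 itself carries 0.20 e on C5 at the reactant end of the path, then 0.15 e on C5 at the transition state.

What does it cost to reach this point? What follows is electronic energy at ωB97M-V/def2-TZVP on geometries from B3LYP-D3(BJ)/def2-SVP in the gas phase, with each barrier counted from the minimum at the reactant end of the path, wherever nothing else is named. Does the answer hang on the functional? In the calculation, the barrier in electronic energy above the minimum at the reactant end of the path in the gas phase, always with the saddle point and the minima on both sides as optimised at B3LYP-D3(BJ)/def2-SVP, comes to 41.6 kcal/mol at B3LYP-D3(BJ)/def2-SVP, 39.6 kcal/mol at B3LYP-D3(BJ)/def2-TZVP, 46.3 kcal/mol at M06-2X/def2-TZVP, 44.0 kcal/mol at ωB97X-D/def2-TZVP and 43.7 kcal/mol at ωB97M-V/def2-TZVP. Does a surrounding continuum move that height? The barrier, counted from the reactant at its lowest located minimum, moves by 0.1 kcal/mol on the way from the gas phase into the SMD (solvation model based on density) continuum model of acetonitrile, at B3LYP-D3(BJ)/def2-SVP, in electronic energy: the two values count as about the same. The barrier, counted from the reactant at its lowest located minimum, moves by 0.0 kcal/mol on the way from the gas phase into the SMD (solvation model based on density) continuum model of toluene, at B3LYP-D3(BJ)/def2-SVP, in electronic energy: the two values count as about the same.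

Where does the step end? It ends with a -12.0 kcal/mol reaction energy between the minima at the two ends of the path, in electronic energy at ωB97M-V/def2-TZVP//B3LYP-D3(BJ)/def2-SVP in the gas phase.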